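The bonds come to the board at once. We have `CC(C)(C)/[CH:3]=[CH:1]/[C+](Cl)[CH:2]=[CH2:6]>>CC(C)(C)[C@@H:3]1[CH2:6][CH+:2]C(Cl)=[CH:1]1`, and the one bond to make is C6-C3, with none to break. In the drawing, C6-C2 drops to a single bond, and C1-C3 drops to a single bond as well.

Let us walk along the chain. C6 is a methylene end, bonded to C2. C2 is bonded to the central carbon, which carries the chlorine and the formal positive charge. That carbon is bonded to C1, and C1 is double-bonded to C3, which carries the tert-butyl group. On the product side, the formal positive charge stands on C2, the chlorine-bearing carbon is double-bonded to C1, and the tert-butyl group is still on C3. The drawn product holds a five-membered ring.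

As drawn, from left to right, this step is a 4 pi electrocyclic ring closure of a pentadienyl cation.

What do we want to know? The two ends of the chain differ: one is a bare methylene, the other bears the tert-butyl group. How long is the new bond at the saddle point, and how far has it come? What is left of the double bonds at C6-C2 and C1-C3 by then? Does charge shift between the two ends as they meet? Does the path pause anywhere on the way, and where between reactant and product does the saddle point lie? And how high is it?

Take the distance to begin with. The optimised transition state has C6-C3 at 2.09 Å at the transition state, and the finished ring has C6-C3 at 1.54 Å at the product end of the path.

Now we need a convention for bonds and atoms: the bond orders are of Wiberg's kind, in the IAO basis and the charges are IAO charges, at B3LYP-D3(BJ)/def2-SVP. The new bond shows C6-C3 with a bond order of 0.44 at the transition state, and C6-C3 has made 41% of its change in bond order. Beside it stand C6-C2 with a bond order of 1.44 and C1-C3 with a bond order of 1.31.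

Next, the two ends of the chain. The methylene end has -0.16 e on C6 at the reactant end of the path and -0.20 e on C6 at the transition state. The tert-butyl end has 0.06 e on C3 at the reactant end of the path and 0.00 e on C3 at the transition state.

Now we turn to the course of the path. In the calculation, the path runs in one stage, and the saddle point is central.

That leaves the energies, and here is their footing: the level is ωB97M-V/def2-TZVP//B3LYP-D3(BJ)/def2-SVP in the gas phase and the energies are given in free energy (harmonic, 1 M), unless something else is named; a barrier is counted from the reactant at its lowest located minimum. Closing the ring takes a 13.7 kcal/mol barrier in free energy (harmonic, 1 M) above the reactant at its lowest located minimum at ωB97M-V/def2-TZVP//B3LYP-D3(BJ)/def2-SVP in the gas phase. The step ends with a reaction energy of -5.1 kcal/mol in free energy (harmonic, 1 M) between the separate, relaxed molecules of the two sides at ωB97M-V/def2-TZVP//B3LYP-D3(BJ)/def2-SVP in the gas phase.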